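Start with the ring of eight atoms that the reacting atoms form at the saddle point, and walk round it with me. The two molecules are `[CH3:9][C:4]#[N:1]` and `C=[C:7](C)[CH2:3][OH:8]`. What has to happen? Read it off the drawn structures. The methyl hydrogen H9 leaves its carbon: C9-H9 breaks, and C7-H9 forms on the substituted alkene carbon of the alcohol. The hydroxyl hydrogen H8 goes the other way: O8-H8 breaks and H8-N1 forms at the nitrile nitrogen. Between the two transfers, C3-C7 breaks, which cuts the alcohol into two fragments. Then the bonds that stay adjust. C3-O8 rises to a double bond, C9-C4 rises to a double bond, and C4-N1 drops to a double bond. You are left with three products: `C=O`, `C=CC` and `C=C=N`.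

Two molecules become three, with two hydrogens handed over and a carbon-carbon bond cut in the same step. How high is the barrier for that? And how far does the answer depend on the level you ask? Before any energy, you need the convention: the level is B3LYP-D3(BJ)/def2-SVP in the gas phase and the energies are given in electronic energy, unless something else is named; a barrier is counted from the separated molecules. The saddle point and the minima on both sides were optimised there, and every other level is a single point on those structures.

At the geometry's own level the calculation finds a barrier in electronic energy above the separated molecules at B3LYP-D3(BJ)/def2-SVP in the gas phase that comes to 68.6 kcal/mol. What does the step cost overall? The products lie at a reaction energy of 44.5 kcal/mol in electronic energy between the separate, relaxed molecules of the two sides at B3LYP-D3(BJ)/def2-SVP in the gas phase.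

Now take away the dispersion term and keep the rest of the name. You get a barrier in electronic energy above the separated molecules at B3LYP/def2-SVP//B3LYP-D3(BJ)/def2-SVP in the gas phase that comes to 74.3 kcal/mol. Set against the starting level, in electronic energy in the gas phase, the change from B3LYP-D3(BJ)/def2-SVP to B3LYP/def2-SVP//B3LYP-D3(BJ)/def2-SVP raises the barrier, counted from the separated molecules, by 5.7 kcal/mol. For the products the single points yield a reaction energy of 41.1 kcal/mol in electronic energy between the separate, relaxed molecules of the two sides at B3LYP/def2-SVP//B3LYP-D3(BJ)/def2-SVP in the gas phase.

And the third level? Here the saddle point has a barrier in electronic energy above the separated molecules at ωB97M-V/def2-TZVP//B3LYP-D3(BJ)/def2-SVP in the gas phase that comes to 82.1 kcal/mol. The three products come out with a reaction energy of 46.6 kcal/mol in electronic energy between the separate, relaxed molecules of the two sides at ωB97M-V/def2-TZVP//B3LYP-D3(BJ)/def2-SVP in the gas phase. As for the shift, in electronic energy in the gas phase, the change from B3LYP-D3(BJ)/def2-SVP to ωB97M-V/def2-TZVP//B3LYP-D3(BJ)/def2-SVP raises the barrier, counted from the separated molecules, by 13.5 kcal/mol.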